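The ring in which the bonds change belongs to this step: `Fc1cc(F)cc([C:5]([CH2:7][CH2:9][CH:3]=[CH2:1])=[CH2:2])c1>>Fc1cc(F)cc([C:5](=[CH2:7])[CH2:2][CH2:1][CH:3]=[CH2:9])c1`. At the saddle point the reacting atoms form a ring of six atoms, a boat. Which atoms are they? Read along the left-hand structure, they are C2, C5, C7, C9, C3 and C1, an open chain as drawn.

What does that chain carry? C5 bears the aryl group, a ring with two fluorine atoms, each meta to C5. C5 also has a double bond to the methylene end C2 and a single bond to the methylene carbon C7. C7 is joined to a further methylene carbon, C9, and C9 to C3, which has a double bond to the other methylene end, C1. So the two double bonds stand at the two ends of the chain, with C7 and C9 between them.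

Which single bonds are made and lost? The two ends of the chain meet: C1-C2 forms. The middle of the chain gives way: C9-C7 breaks. That makes one bond formed and one broken.

Where do the double bonds go? On one side of the chain, C7-C5 rises to a double bond and C5-C2 drops to a single bond. On the other side, C3-C9 rises to a double bond and C1-C3 drops to a single bond.

What stands on the right? C5 still bears the aryl group, now with a double bond to C7 and a single bond to C2. C2 is joined to C1, C1 to C3, and C3 has a double bond to C9. Strip the labels and the two sides are one and the same structure: `C=CCCC(=C)c1cc(F)cc(F)c1` on the left, `C=CCCC(=C)c1cc(F)cc(F)c1` on the right. The labels alone tell them apart.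

How high does the calculation put the saddle point of this shift?

Energies are electronic, at B3LYP-D3(BJ)/def2-SVP; the barrier is counted from the minimum at the reactant end of the path; each number in a solvent rests on single points at the gas-phase geometries and is set against the gas phase; 0.5 kcal/mol or less counts as about the same.

The calculation finds a barrier of 37.5 kcal/mol in the gas phase.

None of the four media moves the barrier by more than 0.5 kcal/mol: acetonitrile down 0.3 in the conductor-like model and down 0.4 in SMD, toluene down 0.1 and down 0.2: all four count as about the same as in the gas phase.

The charges are IAO charges.

The labelled atoms are the carbons C1, C2, C3, C5, C7 and C9 as drawn, and at them C1-C2 forms, C9-C7 breaks, C3-C9 and C7-C5 rise to double bonds, and C1-C3 and C5-C2 drop to single bonds.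

At the transition state the labelled atoms bear about as much charge, signs aside, as at the reactant end of the path: within 0.10 e.

Take the 8,461 steps computed alike whose labelled atoms bear about as much charge, signs aside, at the transition state, within 0.10 e: in every 100 of them acetonitrile in the conductor-like model lowers the barrier in 54, leaves it about the same in 33 and raises it in 13; this step is among the 33 with about the same barrier; in SMD acetonitrile leaves this step's barrier about the same.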